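`C/[N+:8]([O-:1])=[CH:7]/c1cccs1.C[C:5](CC#N)=[CH2:3]`

The reacting atoms form a ring of five atoms: O1, N8, C7, C5 and C3. The step as drawn runs `C/[N+:8]([O-:1])=[CH:7]/c1cccs1.C[C:5](CC#N)=[CH2:3]>>C[N:8]1[O:1][CH2:3][C@:5](C)(CC#N)[C@@H:7]1c1cccs1`. As drawn, from left to right, this step is a 1,3-dipolar cycloaddition of a nitrone to an alkene. On the left, N8 carries a methyl group and the positive charge, O1 carries the negative charge, and C7 carries the thiophene ring. In the alkene, C3 is the methylene end, and C5 carries a methyl group and the cyanomethyl arm. Two new bonds close the ring: C7-C5 and O1-C3. C7-N8 drops to a single bond, and C5-C3 drops to a single bond. The saddle point is endo, with methyl as the reference group.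

How high is the barrier at this one saddle point? Which number does that word stand for once zero-point energy, enthalpy, free energy, the level and the solvent come in?

A starting figure needs a convention: what follows is electronic energy at ωB97M-V/def2-TZVP on geometries from B3LYP-D3(BJ)/def2-SVP in the gas phase wherever nothing else is named, with each barrier counted from the complex of the two partners. The calculation finds a barrier in electronic energy above the complex of the two partners at ωB97M-V/def2-TZVP//B3LYP-D3(BJ)/def2-SVP in the gas phase that comes to 27.6 kcal/mol.

Zero-point energy comes next, and the step shows a barrier in electronic energy with zero-point energy above the complex of the two partners at ωB97M-V/def2-TZVP//B3LYP-D3(BJ)/def2-SVP in the gas phase that comes to 28.1 kcal/mol. Enthalpy brings a barrier in enthalpy above the complex of the two partners at ωB97M-V/def2-TZVP//B3LYP-D3(BJ)/def2-SVP in the gas phase that comes to 26.8 kcal/mol. Free energy enters with a barrier in free energy (harmonic, 1 atm) above the complex of the two partners at ωB97M-V/def2-TZVP//B3LYP-D3(BJ)/def2-SVP in the gas phase that comes to 31.2 kcal/mol. The standard state of a free energy for a dissolved species is the reference concentration at which that free energy is quoted. On the molar reference, the step has a barrier in free energy (harmonic, 1 M) above the complex of the two partners at ωB97M-V/def2-TZVP//B3LYP-D3(BJ)/def2-SVP in the gas phase that comes to 31.2 kcal/mol. With the low modes treated separately, the step has a barrier in free energy (low modes after Grimme, 1 atm) above the complex of the two partners at ωB97M-V/def2-TZVP//B3LYP-D3(BJ)/def2-SVP in the gas phase that comes to 29.9 kcal/mol. The molar reference, applied once again, brings a barrier in free energy (low modes after Grimme, 1 M) above the complex of the two partners at ωB97M-V/def2-TZVP//B3LYP-D3(BJ)/def2-SVP in the gas phase that comes to 29.9 kcal/mol.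

Now the geometries stay put and the level changes. The barrier in electronic energy above the complex of the two partners in the gas phase, always with the saddle point and the minima on both sides as optimised at B3LYP-D3(BJ)/def2-SVP, comes to 25.1 kcal/mol at B3LYP-D3(BJ)/def2-SVP, 22.9 kcal/mol at PBE0-D3(BJ)/def2-SVP, 30.5 kcal/mol at ωB97X-D/def2-TZVP and 27.6 kcal/mol at ωB97M-V/def2-TZVP. The level of the geometry serves as the mark for two comparisons. In the first, set against B3LYP-D3(BJ)/def2-SVP, PBE0-D3(BJ)/def2-SVP//B3LYP-D3(BJ)/def2-SVP lowers the barrier, counted from the complex of the two partners, by 2.2 kcal/mol, both in electronic energy in the gas phase. In the second, set against B3LYP-D3(BJ)/def2-SVP, ωB97X-D/def2-TZVP//B3LYP-D3(BJ)/def2-SVP raises the barrier, counted from the complex of the two partners, by 5.4 kcal/mol, both in electronic energy in the gas phase.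

Two solvents and two continuum models come last. Going from the gas phase to a conductor-like polarizable continuum model of acetonitrile at B3LYP-D3(BJ)/def2-SVP, in electronic energy, moves the barrier, counted from the complex of the two partners, by 0.9 kcal/mol, which counts as about the same. Likewise, going from the gas phase to the SMD (solvation model based on density) continuum model of acetonitrile at B3LYP-D3(BJ)/def2-SVP, in electronic energy, moves the barrier, counted from the complex of the two partners, by 0.8 kcal/mol, which counts as about the same. For the second solvent, going from the gas phase to a conductor-like polarizable continuum model of toluene at B3LYP-D3(BJ)/def2-SVP, in electronic energy, moves the barrier, counted from the complex of the two partners, by 0.5 kcal/mol, which counts as about the same. With the other model, going from the gas phase to the SMD (solvation model based on density) continuum model of toluene at B3LYP-D3(BJ)/def2-SVP, in electronic energy, moves the barrier, counted from the complex of the two partners, by 0.8 kcal/mol, which counts as about the same.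

Where does the step lead? The path ends with a -5.8 kcal/mol reaction energy in electronic energy between the minima at the two ends of the path at B3LYP-D3(BJ)/def2-SVP in the gas phase. It also shows a -14.0 kcal/mol reaction energy in electronic energy between the minima at the two ends of the path at ωB97M-V/def2-TZVP//B3LYP-D3(BJ)/def2-SVP in the gas phase.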